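`C=C[C:9]#[N+:7][O-:6].FC(F)[C:1](C1CC1)=[O:2]`

As drawn, a vinyl group sits on C9 of the nitrile oxide `C=C[C:9]#[N+:7][O-:6]`, and a difluoromethyl group and a cyclopropyl ring sit on C1 of the ketone `FC(F)[C:1](C1CC1)=[O:2]`. The reaction as drawn is `C=C[C:9]#[N+:7][O-:6].FC(F)[C:1](C1CC1)=[O:2]>>C=C[C:9]1=[N:7][O:6][C@@:1](C(F)F)(C2CC2)[O:2]1`. The step drawn here, read from left to right, is a 1,3-dipolar cycloaddition of a nitrile oxide to a carbonyl group. In the nitrile oxide, a triple bond links C9 to N7, which carries the formal positive charge, and N7 is bonded to O6, which carries the formal negative charge. The ketone has a double bond between C1 and O2. Two bonds form between the molecules: C9-O2 joins the nitrile oxide carbon to the ketone oxygen, and O6-C1 joins the nitrile oxide oxygen to the ketone carbon. C9-N7 becomes a double bond, and O2-C1 drops to a single bond. At the saddle point the reacting atoms form a ring of five atoms. The product `C=C[C:9]1=[N:7][O:6][C@@:1](C(F)F)(C2CC2)[O:2]1` has a new ring that holds both new bonds and carries no formal charges; C9 now bears O2 and the vinyl group, while C1 bears O2, O6, the difluoromethyl group and the cyclopropyl ring, and is drawn as a single stereoisomer. Harmonic frequencies, geometries and energies all come from B3LYP-D3(BJ)/def2-SVP; ideal gases, 1 atm each, 298.15 K; both barriers are heights above the separated molecules; throughout this class two molecules meet at the saddle point. A free energy of activation holds more than the electronic barrier: the changes in zero-point energy and thermal enthalpy, and the entropy change times minus the temperature. +14.0 kcal/mol: that is the correction of this step, whose barrier is 7.4 kcal/mol in electronic energy and 21.4 kcal/mol in free energy. By itself the entropy term is +13.8 kcal/mol: two molecules that moved freely are one unit at the saddle point, and that motion is now vibration. Four in five corrections among 74 counted steps of this class fall between +12.7 kcal/mol and +14.8 kcal/mol; the median is +13.8 kcal/mol; the step told here lies inside that range. To estimate a further step of this class, add 13.8 kcal/mol to its electronic barrier and expect to be within 1.1 kcal/mol, as for at least four in five counted steps. 7.4 kcal/mol plus 13.8 kcal/mol makes 21.2 kcal/mol; computed: 21.4 kcal/mol; the gap, 0.2 kcal/mol, lies inside the margin.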